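`C[C:8](=[NH:9])[O:3][CH2:5]/[CH:4]=[CH:7]/c1ccc(F)cc1`

The question is how the step below runs from its reactant to its product, and how high its barrier stands. The ring of atoms in which the bonds change has six members, N9, C8, O3, C5, C4 and C7, in the reaction `C[C:8](=[NH:9])[O:3][CH2:5]/[CH:4]=[CH:7]/c1ccc(F)cc1>>C[C:8]([NH:9][C@H:7](c1ccc(F)cc1)[CH:4]=[CH2:5])=[O:3]`. The step drawn here, read from left to right, is a [3,3]-sigmatropic rearrangement of an allylic imidate to an amide (the Overman type). Counting round the ring from N9, the links are N9-C8, C8-O3, O3-C5, C5-C4, C4-C7 and the new one, N9-C7. In the reactant, O3 is bonded to C5 and to C8, C8 carries the methyl group and a double bond to N9, and C4 and C7 share a double bond, with the fluorophenyl group on C7. In the product, N9 is bonded to C7 and to C8, O3 is a carbonyl oxygen on C8, and C4 and C5 share the double bond at a methylene end. C7 is a stereocentre in the drawn product, bearing hydrogen, N9, C4 and the fluorophenyl group. Reading the two drawings against each other, N9-C7 forms and O3-C5 breaks. C8-O3 rises to a double bond, N9-C8 drops to a single bond, C5-C4 rises to a double bond and C4-C7 drops to a single bond. The methyl group on C8 and the fluorophenyl group on C7 stay where they are.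

The path itself needs two conventions. The setting, unless another is named: electronic energy, B3LYP-D3(BJ)/def2-SVP, the gas phase, with a barrier measured from the minimum at the reactant end of the path. Bond orders are Wiberg bond orders in the IAO basis and charges are IAO charges. The pairs to watch are N9 with C7 and O3 with C5. In the calculation, the point at 3% of the stretch of the path in which the bonds change has an electronic energy at B3LYP-D3(BJ)/def2-SVP in the gas phase of 22.6 kcal/mol above the minimum at the reactant end of the path, with 2.46 Å for N9-C7 (bond order 0.05), 1.53 Å for O3-C5 (0.83).

Where does the transition state lie? The transition state comes at 44% of the stretch of the path in which the bonds change. Which lengths and bond orders do N9-C7 and O3-C5 have at that point? The point at 44% of the stretch of the path in which the bonds change has an electronic energy at B3LYP-D3(BJ)/def2-SVP in the gas phase of 36.9 kcal/mol above the minimum at the reactant end of the path, with 2.17 Å for N9-C7 (bond order 0.32), 2.00 Å for O3-C5 (0.36). The ring of these atoms is a chair at the saddle point, with the six atoms lying roughly as in the chair form of cyclohexane. Is this transition state early, central or late? Judged by how far the bond changes have come at the transition state, 47% on average (under 40% early, over 60% late), the transition state is central; the per cent of the stretch says where it lies on the way, which is another measure. How high is the barrier? The step has a barrier that comes to 36.9 kcal/mol in electronic energy above the minimum at the reactant end of the path at B3LYP-D3(BJ)/def2-SVP in the gas phase. Beside it stands a barrier that comes to 41.2 kcal/mol in electronic energy above the minimum at the reactant end of the path at ωB97M-V/def2-TZVP//B3LYP-D3(BJ)/def2-SVP in the gas phase. The path has a single stage.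

Beyond the transition state, the pairs to watch are again N9 with C7 and O3 with C5. On the computed path, the point at 75% of the stretch of the path in which the bonds change has an electronic energy at B3LYP-D3(BJ)/def2-SVP in the gas phase of 27.6 kcal/mol above the minimum at the reactant end of the path, with 1.86 Å for N9-C7 (bond order 0.69), 2.26 Å for O3-C5 (0.10). From the point at 75% of that stretch the energy has 39.3 kcal/mol yet to fall to the minimum at the product end of the path. For the whole step there is a reaction energy that comes to -11.7 kcal/mol in electronic energy between the minima at the two ends of the path at B3LYP-D3(BJ)/def2-SVP in the gas phase.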